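A: How high is the barrier for `CC(C)O[C@H:6]1[CH:9]=[C:7](C)[O:4]1>>CC(C)O/[CH:6]=[CH:9]/[C:7](C)=[O:4]`?

B: As drawn, from left to right, this step is a four-electron ring opening of a 2H-oxete. What do the drawn structures demand?

A: The drawn ring has four atoms. It runs from O4 to C6, on to C9 and C7, and back to O4. C6 carries the isopropoxy group and C7 the methyl group. O4-C6 breaks. O4-C7 rises to a double bond, C9-C6 rises to a double bond, and C7-C9 drops to a single bond.

B: So one bond breaks, none forms, and three change order. How long is the breaking bond at the transition state?

A: The calculation has O4-C6 measuring 1.51 Å at the reactant end of the path, then O4-C6 measuring 2.01 Å at the transition state.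

B: And how far has it come in bonding terms?

A: Here bond orders are Wiberg bond orders in the IAO basis and charges are IAO charges, at B3LYP-D3(BJ)/def2-SVP. O4-C6 has made 54% of its change in bond order at the transition state, and the optimised structure shows a bond order of 0.41 for O4-C6.

B: What about the two bonds on their way to double bonds, and the carbon-carbon bond drawn double in the ring?

A: The pair shows a bond order of 1.33 for O4-C7 and a bond order of 1.14 for C9-C6. The ring's carbon-carbon bond shows a bond order of 1.50 for C7-C9.

B: Which end of the breaking bond takes up electrons?

A: For the oxygen end, the calculation has O4 with a charge of -0.42 e at the reactant end of the path and O4 with a charge of -0.50 e at the transition state. For the carbon end, it has C6 with a charge of 0.29 e at the reactant end of the path and C6 with a charge of 0.26 e at the transition state.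

B: Where does this structure lie between the two ends, and does the path pass through any intermediate stage?

A: The transition state is central, and along the path the bonds change in one stage.

B: Now the opening question: how high is the barrier, and how much hangs on the method?

A: Barriers are counted from the reactant at its lowest located minimum; unless something else is named they are given in free energy (low modes after Grimme, 1 atm), in the gas phase, at ωB97M-V/def2-TZVP//B3LYP-D3(BJ)/def2-SVP. With the saddle point and the minima on both sides kept as optimised at B3LYP-D3(BJ)/def2-SVP, the barrier in free energy (low modes after Grimme, 1 atm) above the reactant at its lowest located minimum in the gas phase comes to 8.8 kcal/mol at B3LYP-D3(BJ)/def2-SVP, 15.1 kcal/mol at M06-2X/6-31G(d), 13.6 kcal/mol at M06-2X/def2-TZVP, 10.9 kcal/mol at ωB97X-D/6-311+G(d,p) and 11.4 kcal/mol at ωB97M-V/def2-TZVP.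

B: What happens with a continuum around the molecule?

A: Going from the gas phase to a conductor-like polarizable continuum model of acetonitrile at B3LYP-D3(BJ)/def2-SVP, in electronic energy, lowers the barrier, counted from the reactant at its lowest located minimum, by 1.8 kcal/mol. For the other continuum medium, going from the gas phase to a conductor-like polarizable continuum model of toluene at B3LYP-D3(BJ)/def2-SVP, in electronic energy, moves the barrier, counted from the reactant at its lowest located minimum, by 1.0 kcal/mol, which counts as about the same.

B: And where does the step end?

A: The step closes with a reaction energy of -25.7 kcal/mol in free energy (low modes after Grimme, 1 atm) between the separate, relaxed molecules of the two sides at ωB97M-V/def2-TZVP//B3LYP-D3(BJ)/def2-SVP in the gas phase.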